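Student: If I see only the open chain `CC(C)=NC=C(O)O` and the ring `CC1(C)N=CC1(O)O`, how high would I put the barrier, and where would I put the transition state?

Tutor: Let me start with what a forecaster thought who had nothing but those two drawings. The forecaster pictured a thermal ring closure of a chain of four atoms, in which the two ends would have to turn in the same sense to reach each other. The forecaster reasoned that the chain would have to twist and that both end carbons would have to become pyramidal. It reasoned that the cost of making a small ring with a double bond inside it would have to be paid before anything came back. The forecaster also thought that closing the ring would take away the conjugation of the open chain. From this it expected a strongly uphill step, and it argued that the saddle point should therefore come late. The forecaster concluded that the two ends should already stand close at that point, at a long separation that would still be within bonding range. For the barrier it expected a high value.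

Now let us read the structures ourselves, with the labels in `C[C:7](C)=[N:3][CH:9]=[C:2](O)O>>C[C:7]1(C)[N:3]=[CH:9][C:2]1(O)O`. The chain runs from C7 through N3 and C9 to C2. C7 bears two methyl groups, and C2 bears two hydroxyl groups. C2-C7 forms, and that closes a ring of four atoms. Nothing is cut. In the drawing, C7-N3 drops to a single bond, C2-C9 drops to a single bond as well, and C9-N3 rises to a double bond.

The question closest to the geometry is how near the two ends have come at the top of the path. The calculation locates a saddle point with a single imaginary frequency of 526i cm-1. There it gives a C2-C7 distance of 2.18 Å at the transition state, and the forecast of 2.15 Å for C2-C7 came out 0.03 Å too short, which counts as a hit. For scale, the closed ring has a C2-C7 distance of 1.60 Å at the product end of the path.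

Next, how far have the bonds come at that point? A word on the quantities: charges are IAO charges and bond orders are Wiberg bond orders in the IAO basis, at B3LYP-D3(BJ)/def2-SVP. The calculation gives C2-C7 with a bond order of 0.42 at the transition state, and C2-C7 stands at 44% of its change in bond order. Around the ring it finds C2-C9 with a bond order of 1.21, C9-N3 with a bond order of 1.58 and C7-N3 with a bond order of 1.28. As for the course of the changes, along the path the bonds change in one stage. On the position of the saddle point: the blind forecast that the transition state would be late does not hold: the saddle point is central.

You may also ask whether the two ends take on charge as they meet. For C2 the calculation gives 0.36 e on C2 at the reactant end of the path and 0.34 e on C2 at the transition state. For C7 it gives 0.16 e on C7 at the reactant end of the path and 0.11 e on C7 at the transition state.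

That leaves the energies, and here a convention is needed: the level is ωB97M-V/def2-TZVP//B3LYP-D3(BJ)/def2-SVP in the gas phase and the energies are given in electronic energy, unless something else is named; a barrier is counted from the minimum at the reactant end of the path. From open chain to ring the calculation gives a reaction energy in electronic energy between the minima at the two ends of the path at ωB97M-V/def2-TZVP//B3LYP-D3(BJ)/def2-SVP in the gas phase that comes to 7.4 kcal/mol. For the climb itself it gives a 46.0 kcal/mol barrier in electronic energy above the minimum at the reactant end of the path at ωB97M-V/def2-TZVP//B3LYP-D3(BJ)/def2-SVP in the gas phase. On the height: the blind forecast of 42.0 kcal/mol for the barrier in electronic energy above the minimum at the reactant end of the path at ωB97M-V/def2-TZVP//B3LYP-D3(BJ)/def2-SVP in the gas phase came out 4.0 kcal/mol too low.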